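The question: which bonds change in `C=[CH:9][CH:8](/[C:3](C)=[CH:10]\[NH2:4])[NH2:2]>>[H]/[N:4]=[CH:10]/[C:3](C)=[CH:8]\[NH2:2].C=[CH2:9]`, and what barrier does this step carry? In the reactant `C=[CH:9][CH:8]([NH2:2])/[C:3](C)=[CH:10]\[NH2:4]`, C8 bears an amino group through N2, one hydrogen and a vinyl group through C9, and it is joined to C3. C3 carries a methyl group and stands in a double bond to C10, and C10 bears one hydrogen and an amino group through N4, with H4 as one of the two hydrogens on N4. This step is classed by the bonds that change in it: a carbon-hydrogen bond forms, a carbon-carbon bond breaks, a hydrogen-nitrogen bond breaks, a carbon-carbon single bond becomes a double bond, a carbon-nitrogen single bond becomes a double bond and a carbon-carbon double bond becomes a single bond; the other members are steps that start from one molecule, taken from a public data set and computed anew, that share this pattern. In the steps of one class the same bonds change and the same ones share an atom; the members have at most 9 non-hydrogen atoms. The reactant is one open-chain molecule with two amino groups and two carbon-carbon double bonds, and it gives two molecules. H4 passes from N4 to C9: N4-H4 breaks and C9-H4 forms. C8-C9 breaks as well. C10-C3 drops to a single bond. At the saddle point six of the seven named atoms form a ring, with N2 outside it. One product, `[H]/[N:4]=[CH:10]/[C:3](C)=[CH:8]\[NH2:2]`, is new in its C10-N4 double bond, with one hydrogen left on N4, and in its C3-C8 double bond, with C8 bearing N2 and one hydrogen. The other, `C=[CH2:9]`, is ethene: C9 now bears the former H4 in place of C8. Counted from the minimum at the reactant end of the path: electronic energies, gas phase, geometries from B3LYP-D3(BJ)/def2-SVP throughout. 49.5 kcal/mol at B3LYP-D3(BJ)/def2-SVP, 58.4 kcal/mol at ωB97M-V/def2-TZVP: this step's barrier moves by +8.9 kcal/mol between the two. The 30 steps of its class computed alike show +6.8 kcal/mol in the median for that change, eight of ten between +3.5 kcal/mol and +9.2 kcal/mol: this step lies inside that span. The barrier at ωB97M-V/def2-TZVP of a next step computed alike is estimated by its barrier at B3LYP-D3(BJ)/def2-SVP with the class's median added, give or take 3.3 kcal/mol: the sum lay that near in eight of ten or more of the steps counted. Left as it stands, this step's 49.5 kcal/mol at B3LYP-D3(BJ)/def2-SVP lies 8.9 kcal/mol from its barrier at ωB97M-V/def2-TZVP; the class's median added gives a sum of 56.3 kcal/mol, 2.1 kcal/mol away: within the allowance. This step belongs to the 30 steps counted.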